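Begin at the reactant end of the path, where the molecule is an open chain and every bond is still as drawn. The step as drawn is this one: `Cl/[CH:6]=[CH:3]\[CH:1]=[CH:8]/[CH:2]=[CH2:7]>>Cl[C@@H:6]1[CH2:7][CH:2]=[CH:8][CH:1]=[CH:3]1`.

The step drawn here, read from left to right, is a 6 pi electrocyclic ring closure.

Take the reactant first, `Cl/[CH:6]=[CH:3]\[CH:1]=[CH:8]/[CH:2]=[CH2:7]`. Walking along the chain from the chlorine end, the carbons run C6, C3, C1, C8, C2, C7. That makes a chain of six carbons with three double bonds, C3-C6, C8-C1 and C7-C2, and two single bonds between them, C1-C3 and C2-C8. The two ends of the chain are the atoms to watch. C6 carries the chlorine and one hydrogen, and C7 is a methylene end with two hydrogens. The inner carbons C3, C1, C8 and C2 each carry one hydrogen, and the chlorine is the one substituent on the whole chain. As drawn, C3 and C2 stand cis across the double bond C8-C1, and the chlorine stands cis to C1 across the double bond C3-C6.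

Now the other end, `Cl[C@@H:6]1[CH2:7][CH:2]=[CH:8][CH:1]=[CH:3]1`. This is a six-membered carbon ring, and going round it gives C6, C7, C2, C8, C1, C3 and back to C6. The two chain ends have joined: C7-C6 forms, and it is the one new bond of the step. Every other change lies in the bonds between those two atoms. C3-C6 drops to a single bond, C8-C1 drops to a single bond and C7-C2 drops to a single bond. C1-C3 rises to a double bond and C2-C8 rises to a double bond. The ring therefore holds two double bonds, linked through the single bond C8-C1. C7 is now a ring methylene between C6 and C2. C6 carries the chlorine, one hydrogen, C7 and C3, and the product is drawn as one configuration at that carbon. So of the two carbons joined by the new bond, one bears chlorine and hydrogen, and the other bears two hydrogens.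

How far a bond has come means the share that it has made of its change in Wiberg bond order between the path's two ends; energies are electronic, at B3LYP-D3(BJ)/def2-SVP, in the gas phase, counted from the minimum at the reactant end of the path. The barrier comes to 26.2 kcal/mol, the reaction energy to -25.8 kcal/mol. The saddle point in numbers: C7-C6 2.31 Å (bond order 0.40). At the saddle point the forming bond has come 38% of its way; its class, 174 steps computed alike, has a median of 40%, with eight of ten from 37% to 41%: this step lies at the lower edge of that span, within a point of its end. Of these steps the half with a reaction energy of -22.7 kcal/mol or under has its saddle points at a median of 41%, the other half at 39%: 2 points apart, the more downhill half the further along, but step by step the tie is weak (a correlation of -0.45 between reaction energy and progress; short of -0.50): in this class the two halves do not part clearly; this step is of the more downhill half. Its class beside two others computed alike, in the order of their median reaction energies; each gives that median and the median of how far the bonds have come at the saddle points: 165 steps of the kind a Curtius rearrangement: -47.7 kcal/mol, 35%; this step's own class, 174 steps: -22.7 kcal/mol, 40%; 74 steps of the kind a loss of dinitrogen from a 2,5-disubstituted tetrazole to a nitrile imine: +20.4 kcal/mol, 68%. Within 3 points of the median of this step's class: there lie eight of ten or more of its steps, and so much a next step of the class has to allow for. At the more reliable ωB97M-V/def2-TZVP the median reaction energy for the Curtius rearrangement would be about -56 kcal/mol in place of -47.7 kcal/mol.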